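Let us begin with what the forecaster could see, and what it could not. It could see the two structures, the list of bonds that change, and the question put to it. It could see none of the computed energies or lengths. You are in the same position for a moment, so look at the reactant, `[H]/[O+]=[C-:2]/[CH:6]=[C:4](C)C`, and the product, `C[CH:4](C)[C:6]#[C:2]O`.

What do the drawings tell you? C2 carries the oxygen and is joined to C6. C6 carries H6 and is joined by a double bond to C4, which bears two methyl groups. In the product the former H6 stands on C4. C4-H6 forms and C6-H6 breaks. C4-C6 drops to a single bond, as does the bond from C2 to the oxygen, and the link from C6 to C2 is drawn triple at the end. The hydrogen goes from one carbon to its neighbour, so the reacting atoms H6, C6 and C4 make a ring of three atoms at the transition state.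

How did the forecaster get from there to its guesses? The forecaster pictured H6 moving toward C4 with its bonding electrons. It reasoned that the two methyl groups should make C4 willing to receive the hydrogen. The forecaster thought that the hydroxy group holds the reactant down in energy, which should push the barrier up somewhat. Against that, it expected the product to lie a long way below the reactant. The forecaster concluded that such a step should reach its saddle point while the hydrogen is still closer to its origin. From this it expected an early transition state, with the old bond to C6 stretched only slightly and the new bond to C4 still long. For the barrier it expected a middling value.

Now the calculation. Start with geometry. The hydrogen sets out from C6-H6 measuring 1.10 Å at the reactant end of the path and ends in C4-H6 measuring 1.11 Å at the product end of the path. Where is it at the top? The saddle point shows lengths of 1.51 Å for C4-H6 and 1.22 Å for C6-H6 at the transition state. It also has a single imaginary frequency of 1168i cm-1, and of the stretching of the two forming and breaking bonds in the imaginary mode, C4-H6 makes up 77%.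

How far have the bonds changed by then? A word on the measures is needed here: charges are IAO charges and bond orders are Wiberg bond orders in the IAO basis, at B3LYP-D3(BJ)/def2-SVP. The calculation gives C6-H6 with a bond order of 0.53 at the transition state and C4-H6 with a bond order of 0.35. In terms of progress, on average the two forming and breaking bonds stand at 40% of their change in bond order. The carbon skeleton takes part as well: you find C2-C6 with a bond order of 1.92 and C4-C6 with a bond order of 1.24. And the shape of the path? Here the path has a single stage.

What about the charge on the travelling hydrogen? The calculation gives 0.11 e on H6 at the reactant end of the path and then 0.22 e on H6 at the transition state.

Now we come to the energies. A word on how they are counted: what follows is electronic energy at ωB97M-V/def2-TZVP on geometries from B3LYP-D3(BJ)/def2-SVP in the gas phase wherever nothing else is named, with each barrier counted from the minimum at the reactant end of the path. How high is the climb? According to the calculation, the same saddle point gives a barrier in electronic energy above the minimum at the reactant end of the path in the gas phase of 51.4 kcal/mol at B3LYP-D3(BJ)/def2-SVP, 54.0 kcal/mol at M06-2X/def2-TZVP and 55.9 kcal/mol at ωB97M-V/def2-TZVP. For the whole step the calculation gives a reaction energy of -10.0 kcal/mol in electronic energy between the minima at the two ends of the path at ωB97M-V/def2-TZVP//B3LYP-D3(BJ)/def2-SVP in the gas phase.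

That leaves the guesses, one at a time. On the forming bond: the blind forecast of 1.42 Å for C4-H6 at the transition state came out 0.09 Å too short, which counts as a hit. On the breaking bond: the forecast of 1.26 Å for C6-H6 came out 0.04 Å too long, which counts as a hit. On the place of the saddle point along the path: the blind forecast that the transition state would be early does not hold: the saddle point is central. On the energy: the blind forecast of 30.0 kcal/mol for the barrier in electronic energy above the minimum at the reactant end of the path at ωB97M-V/def2-TZVP//B3LYP-D3(BJ)/def2-SVP in the gas phase came out 25.9 kcal/mol too low.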